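`CC(=O)OC[C:8](=O)[O:3]/[CH:2]=[N:7]/C`

N7-C8 has to be made and O3-C8 has to be broken in this step: `CC(=O)OC[C:8](=O)[O:3]/[CH:2]=[N:7]/C>>CC(=O)OC[C:8](=O)[N:7](C)[CH:2]=[O:3]`. As drawn, from left to right, this step is a Mumm rearrangement. The two molecules are neutral isomers as drawn. On the left stands an open chain with N7 double-bonded to C2. N7 carries a methyl group beside C2. C2 holds one hydrogen and is single-bonded to O3, and O3 links on to the carbonyl carbon C8. C8 has its own doubly bonded oxygen and a methylene group, and that methylene bears an acetate oxygen, which makes the whole acyl unit on O3 an acetoxyacetyl group. On the right stands an imide. N7 holds three carbons here: its methyl group, C8 and C2. C8 is an amide carbonyl carbon, and C2 is a formyl carbon with its hydrogen and O3. Read along O3, C2 and N7: C8 stands on the oxygen end of that unit on the left and on the nitrogen end on the right, and it passes from O3 to N7. Across the same unit, C2-O3 rises to a double bond and C2-N7 drops to a single bond. Reaction energies are differences between the reactant and the product, each at its lowest located minimum; the geometries come from B3LYP-D3(BJ)/def2-SVP and stay the same at both levels; all energies are electronic energies in the gas phase. This step's reaction energy reads -17.5 kcal/mol at B3LYP/def2-SVP and -19.3 kcal/mol at B3LYP-D3(BJ)/def2-SVP; that is a shift of -1.8 kcal/mol. In this class, with 147 steps counted, the same change of level shifts the reaction energy by -2.5 kcal/mol in the median, by -3.3 kcal/mol to -1.1 kcal/mol in eight of ten; among those counted, this step lies inside that span. With a further step of this class in hand, the estimate of the reaction energy at B3LYP-D3(BJ)/def2-SVP is the value at B3LYP/def2-SVP less 2.5 kcal/mol, with a margin of 1.4 kcal/mol, as far as that span reaches from the median; that margin is on the change of level alone. On this step: -17.5 kcal/mol less 2.5 kcal/mol gives -20.0 kcal/mol; at B3LYP-D3(BJ)/def2-SVP the calculation gives -19.3 kcal/mol; the difference, 0.7 kcal/mol, is inside the margin.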